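The forecaster reasoned from `C[C:3]1=[CH:9][CH2:8][CH:6]=[C:11](C(=O)C(F)(F)F)[CH2:10]1>>C[c:3]1[cH:9][cH:8][cH:6][c:11](C(=O)C(F)(F)F)[cH:10]1.[H][H]` that the two hydrogens on the ring's methylene carbons, H10 on C10 and H8 on C8, would leave in one move as a hydrogen molecule. The step drawn here, read from left to right, is a loss of dihydrogen from a cyclohexa-1,4-diene to an arene. The forecaster argued that six electrons would run round a closed loop, so no radicals should be needed. Gaining the arene ring should drive the step, but the barrier should still come from two stretched carbon-hydrogen bonds while the bond between the hydrogens would be only partly made. The forecaster judged that the barrier would lie in the range of other concerted eliminations of small molecules. The forecaster expected the trifluoroacetyl group on C11 and the methyl group on C3 to change this only slightly. Both carbon-hydrogen bonds should be clearly stretched at the transition state, and the forecaster assumed that the two would stay close to each other in length. The forecaster concluded that the geometry would sit between reactant and product, and it called the position central.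

Now to the calculation, beginning with the saddle point, which carries a single imaginary frequency of 1413i cm-1. The path runs in one stage.

Take the hydrogen on C8 now. The calculation has H8-C8 at 1.11 Å at the reactant end of the path and H8-C8 at 1.53 Å at the transition state. The forecast of 1.46 Å for H8-C8 was 0.07 Å too short, which counts as a hit.

The other side of the ring is the same kind of bond, on the carbon between the two substituted positions. Here the optimised structures have C10-H10 at 1.11 Å at the reactant end of the path and C10-H10 at 1.49 Å at the transition state. The forecast of 1.42 Å for C10-H10 was 0.07 Å too short, which counts as a hit. H8-C8 at the transition state, 1.53 Å, is longer than C10-H10, 1.49 Å.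

Between the two hydrogens, the new bond shows H8-H10 at 1.02 Å at the transition state, set beside H8-H10 at 0.76 Å at the product end of the path.

Bond orders come next, and the bond orders are of Wiberg's kind, in the IAO basis and the charges are IAO charges, at B3LYP-D3(BJ)/def2-SVP. The three bonds that carry the reaction show an H8-C8 bond order of 0.43 at the transition state, a C10-H10 bond order of 0.46 and an H8-H10 bond order of 0.44. The bond order of H8-C8 at the transition state, 0.43, and that of C10-H10, 0.46, are about the same.

The ring carbons have their own share in the change. Around the ring, the two drawn double bonds show a C9-C3 bond order of 1.66 at the transition state and a C11-C6 bond order of 1.57. On the C8 side, the ring has a C8-C9 bond order of 1.20 and a C8-C6 bond order of 1.21. On the C10 side, it has a C3-C10 bond order of 1.18 and a C10-C11 bond order of 1.15.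

The charges on the atoms at the two reacting sites are worth a look as well. The first hydrogen shows a charge of 0.15 e on H8 at the reactant end of the path and a charge of 0.04 e on H8 at the transition state, and its carbon shows a charge of -0.25 e on C8 at the reactant end of the path and a charge of -0.15 e on C8 at the transition state. The second hydrogen shows a charge of 0.14 e on H10 at the reactant end of the path and a charge of 0.04 e on H10 at the transition state, and its carbon shows a charge of -0.25 e on C10 at the reactant end of the path and a charge of -0.15 e on C10 at the transition state.

How far has each bond come? H8-C8 stands at 53% of its change in bond order, and C10-H10 stands at 50% of its change in bond order. H8-H10 stands at 43% of its change in bond order. On average the three forming and breaking bonds stand at 49% of their change in bond order. At the transition state, H8-C8 and C10-H10 are about equally far along, and along the path H8-C8 and C10-H10 change together. The blind forecast that the transition state would be central holds: this is a central transition state.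

That leaves the energy of the step. Barriers are counted from the minimum at the reactant end of the path; unless something else is named they are given in electronic energy, in the gas phase, at M06-2X/def2-TZVP//B3LYP-D3(BJ)/def2-SVP. The two ends of the path are separated by a reaction energy of 2.0 kcal/mol in electronic energy between the minima at the two ends of the path at M06-2X/def2-TZVP//B3LYP-D3(BJ)/def2-SVP in the gas phase. For the climb itself, the calculation gives a barrier of 51.5 kcal/mol in electronic energy above the minimum at the reactant end of the path at M06-2X/def2-TZVP//B3LYP-D3(BJ)/def2-SVP in the gas phase. The blind forecast of 43.0 kcal/mol for the barrier in electronic energy above the minimum at the reactant end of the path at M06-2X/def2-TZVP//B3LYP-D3(BJ)/def2-SVP in the gas phase was 8.5 kcal/mol too low.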